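Let us start with the ring in which the bonds change: six reacting atoms, four carbons from one molecule and two from the other. We draw the step on the board: `F/[CH:4]=[CH:9]/[CH:6]=[CH2:8].C[C:2](C)=[CH:5]C(=O)C(F)(F)F>>C[C:2]1(C)[C@@H:4](F)[CH:9]=[CH:6][CH2:8][C@H:5]1C(=O)C(F)(F)F`. C4 carries the fluorine, and C8 is a methylene end. C2 carries two methyl groups, and C5 carries the trifluoroacetyl group. Reading across the arrow, C8-C5 forms and C4-C2 forms. C5-C2 drops to a single bond, C9-C4 drops to a single bond, C8-C6 drops to a single bond, and C6-C9 rises to a double bond. The product, `CC1(C)[C@@H](F)C=CC[C@H]1C(=O)C(F)(F)F`, has a six-membered carbon ring with one double bond in it. The step drawn here, read from left to right, is a Diels-Alder reaction. The transition state in the calculation is endo, with the carbonyl of the trifluoroacetyl group s-cis to the reacting C5-C2 double bond.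

What do we mean when we say the barrier of this step? How high is the saddle point above the separated molecules, and what becomes of that height when we change the kind of energy, then the level, then the medium?

We need a convention for the board: energies are given in electronic energy at ωB97M-V/def2-TZVP//B3LYP-D3(BJ)/def2-SVP in the gas phase and a barrier is counted from the separated molecules, unless something else is named. On that footing the calculation has a 20.1 kcal/mol barrier in electronic energy above the separated molecules at ωB97M-V/def2-TZVP//B3LYP-D3(BJ)/def2-SVP in the gas phase.

Now we go through the kinds of energy one at a time, beginning from that bare electronic value. Zero-point energy is the vibrational energy that a molecule keeps even in its lowest state. With that term included, the step shows a 22.3 kcal/mol barrier in electronic energy with zero-point energy above the separated molecules at ωB97M-V/def2-TZVP//B3LYP-D3(BJ)/def2-SVP in the gas phase. Moving to enthalpy, we write a 21.2 kcal/mol barrier in enthalpy above the separated molecules at ωB97M-V/def2-TZVP//B3LYP-D3(BJ)/def2-SVP in the gas phase. Next comes free energy, where the calculation has a 37.0 kcal/mol barrier in free energy (harmonic, 1 atm) above the separated molecules at ωB97M-V/def2-TZVP//B3LYP-D3(BJ)/def2-SVP in the gas phase. The treatment of the low modes is the next thing we vary, and here we find a 37.3 kcal/mol barrier in free energy (low modes after Grimme, 1 atm) above the separated molecules at ωB97M-V/def2-TZVP//B3LYP-D3(BJ)/def2-SVP in the gas phase. We go back to the harmonic treatment and turn to the standard state, which brings us to a 35.1 kcal/mol barrier in free energy (harmonic, 1 M) above the separated molecules at ωB97M-V/def2-TZVP//B3LYP-D3(BJ)/def2-SVP in the gas phase. With the low modes treated the other way on that standard state, the board carries a 35.4 kcal/mol barrier in free energy (low modes after Grimme, 1 M) above the separated molecules at ωB97M-V/def2-TZVP//B3LYP-D3(BJ)/def2-SVP in the gas phase.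

What happens if we hold the structures and change only the method for the energy? With the saddle point and the minima on both sides kept as optimised at B3LYP-D3(BJ)/def2-SVP, the barrier in electronic energy above the separated molecules in the gas phase comes to 12.6 kcal/mol at B3LYP-D3(BJ)/def2-SVP, 15.7 kcal/mol at PBE0-D3(BJ)/def2-TZVP, 20.1 kcal/mol at ωB97X-D/6-311+G(d,p) and 20.1 kcal/mol at ωB97M-V/def2-TZVP. Written as a shift, with B3LYP-D3(BJ)/def2-SVP as the reference, PBE0-D3(BJ)/def2-TZVP//B3LYP-D3(BJ)/def2-SVP gives a barrier, counted from the separated molecules, that is 3.1 kcal/mol higher, in electronic energy in the gas phase. In the same way, with B3LYP-D3(BJ)/def2-SVP as the reference, ωB97X-D/6-311+G(d,p)//B3LYP-D3(BJ)/def2-SVP gives a barrier, counted from the separated molecules, that is 7.5 kcal/mol higher, in electronic energy in the gas phase.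

Solvent comes last. The barrier, counted from the separated molecules, moves by 0.3 kcal/mol on the way from the gas phase into a conductor-like polarizable continuum model of acetonitrile, at B3LYP-D3(BJ)/def2-SVP, in electronic energy: the two values count as about the same. Staying with acetonitrile, the barrier, counted from the separated molecules, moves by 0.0 kcal/mol on the way from the gas phase into the SMD (solvation model based on density) continuum model of acetonitrile, at B3LYP-D3(BJ)/def2-SVP, in electronic energy: the two values count as about the same. Turning to toluene, the barrier, counted from the separated molecules, moves by 0.2 kcal/mol on the way from the gas phase into a conductor-like polarizable continuum model of toluene, at B3LYP-D3(BJ)/def2-SVP, in electronic energy: the two values count as about the same. With the other model of toluene, the barrier, counted from the separated molecules, moves by 0.6 kcal/mol on the way from the gas phase into the SMD (solvation model based on density) continuum model of toluene, at B3LYP-D3(BJ)/def2-SVP, in electronic energy: the two values count as about the same.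

Where does the step lead? The path has a reaction energy that comes to -27.8 kcal/mol in electronic energy between the minima at the two ends of the path at B3LYP-D3(BJ)/def2-SVP in the gas phase. The step also has a reaction energy that comes to -33.1 kcal/mol in electronic energy between the minima at the two ends of the path at ωB97M-V/def2-TZVP//B3LYP-D3(BJ)/def2-SVP in the gas phase.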